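`O=[C:4]=[C:2](F)F.C[C:1]#[C:5]C(F)(F)F`

We begin with the one position that varies, the group on C5 of the alkyne, and the eight groups we try there: trifluoromethyl, difluoromethyl, isopropyl, bromo, 1,3-dioxolan-2-yl, cyano, ethyl and cyclopentyl. Everything else stays put. C1, the other end of the triple bond, carries a methyl group in all eight, and the partner in each case is the same difluorinated ketene, `O=C=C(F)F`.

Let us draw one member in full, the trifluoromethyl one, with its reacting atoms numbered: `O=[C:4]=[C:2](F)F.C[C:1]#[C:5]C(F)(F)F>>C[C:1]1=[C:5](C(F)(F)F)[C:2](F)(F)[C:4]1=O`. Reading across the arrow, two bonds form, C2-C5 and C4-C1. C2 is the ketene carbon with the two fluorines, and C4 is the carbon that keeps the oxygen. C2-C4 drops to a single bond, and C1-C5 drops from a triple to a double bond. The drawn product, `CC1=C(C(F)(F)F)C(F)(F)C1=O`, holds a ring of four carbon atoms with a ketone in it, and every member ends in that same ring.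

Now the differences, which we can read off the drawings. The varied group hangs directly on C5, one of the two alkyne carbons that take up a new bond, so the change sits right beside a forming bond. We can sort the members by the atom bound to C5. In one member, `CC#CBr`, that atom is bromine. All the others attach through carbon. That carbon carries fluorines in the trifluoromethyl and difluoromethyl members, two ring oxygens in the 1,3-dioxolan-2-yl member, and a triple bond to nitrogen in the cyano member, `CC#CC#N`. In the ethyl, isopropyl and cyclopentyl members it bears carbon and hydrogen alone.

So we put three questions on the board. How high is the barrier from member to member? How far have the new bonds come at the transition state? And which other quantity moves along with the barrier?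

Energies come up on the board now. Energies are given in electronic energy at ωB97M-V/def2-TZVP//B3LYP-D3(BJ)/def2-SVP in the gas phase and a barrier is counted from the complex of the two partners, unless something else is named. We write down the eight members, in rising order of the barrier in electronic energy above the complex of the two partners at ωB97M-V/def2-TZVP//B3LYP-D3(BJ)/def2-SVP in the gas phase: the isopropyl member, 5.6 kcal/mol, and the cyclopentyl member, 5.9 kcal/mol, and the ethyl member, 6.5 kcal/mol, about the same; the 1,3-dioxolan-2-yl member, 8.9 kcal/mol; the bromo member, 11.5 kcal/mol; the difluoromethyl member, 13.5 kcal/mol; the trifluoromethyl member, 14.9 kcal/mol, and the cyano member, 15.5 kcal/mol, about the same. Across them the calculation spans a range of 9.9 kcal/mol between the lowest and the highest value of the barrier in electronic energy above the complex of the two partners at ωB97M-V/def2-TZVP//B3LYP-D3(BJ)/def2-SVP in the gas phase in the series.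

Let us turn to the bonds and the atoms. For what comes next, charges are IAO charges and bond orders are Wiberg bond orders in the IAO basis, at B3LYP-D3(BJ)/def2-SVP. Which of the two new bonds has come further at the transition state? The transition state is early in all eight members. Taking the member we drew, C2-C5 has covered 11% of the way to its product bond order at the transition state of the trifluoromethyl member, and C4-C1 has covered 37% of the way to its product bond order. The isopropyl member gives us a second view, where C2-C5 has covered 7% of the way to its product bond order at the transition state of the isopropyl member, and C4-C1 has covered 34% of the way to its product bond order. C4-C1 is further along than C2-C5 at the transition state of the bromo member.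

Now the two alkyne carbons, one at a time, beginning with the carbon that carries the methyl group. What charge does C1 bear across the series? In rising order of the charge on C1 at the transition state: the bromo member, 0.00 e, and the cyclopentyl member, 0.00 e, and the ethyl member, 0.00 e, and the isopropyl member, 0.00 e, about the same; the 1,3-dioxolan-2-yl member, 0.04 e, and the difluoromethyl member, 0.04 e, and the cyano member, 0.06 e, and the trifluoromethyl member, 0.06 e, about the same. Does the charge on C1 go along with the barrier?

Among the eight members, in fifteen of the sixteen pairs that differ in both, the lower barrier in electronic energy above the complex of the two partners at ωB97M-V/def2-TZVP//B3LYP-D3(BJ)/def2-SVP in the gas phase goes with the more negative charge on C1 at the transition state, in the other one with the more positive; in eight further pairs the barrier differs though that charge does not.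

We turn to C5, the carbon that bears the varied group. The calculation has C5 with a charge of -0.05 e at the transition state of the trifluoromethyl member, C5 with a charge of -0.01 e at the transition state of the difluoromethyl member and C5 with a charge of -0.03 e at the transition state of the cyano member. Next on the board come C5 with a charge of 0.00 e at the transition state of the 1,3-dioxolan-2-yl member and C5 with a charge of -0.14 e at the transition state of the bromo member. The board fills up with C5 with a charge of 0.05 e at the transition state of the ethyl member, C5 with a charge of 0.05 e at the transition state of the isopropyl member and C5 with a charge of 0.05 e at the transition state of the cyclopentyl member. Does the charge on C5 go along with the barrier?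

Among the eight members, in nineteen of the twenty-two pairs that differ in both, the lower barrier in electronic energy above the complex of the two partners at ωB97M-V/def2-TZVP//B3LYP-D3(BJ)/def2-SVP in the gas phase goes with the more positive charge on C5 at the transition state, in the other three with the more negative; in two further pairs the barrier differs though that charge does not.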